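The forecaster thought first of the six-membered ring and of what would make it come apart. The step as drawn is `CC(C)(C)[C:1]1=[C:3](C)[CH2:9][S@@:8](=O)[O:6][CH2:5]1>>CC(C)(C)[C:1]([C:3](C)=[CH2:9])=[CH2:5].O=[S:8]=[O:6]`. As drawn, from left to right, this step is a retro-hetero-Diels-Alder loss of sulfur dioxide from a sultine to a diene. Reading the left side atom by atom, C1 carries the tert-butyl group and C3 the methyl group, with a double bond between them. C3 is joined to the methylene carbon C9, which is bound to S8. S8 carries its second oxygen and is joined to O6, and O6 is bound to the methylene carbon C5, which closes the ring at C1. Two bonds break, C9-S8 and C5-O6. C9-C3 and C1-C5 rise to double bonds, C3-C1 drops to a single bond, and O6-S8 rises to a double bond.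

What could be said of this from the structures alone? The forecaster reasoned that six electrons would circulate through the ring in one motion. It argued that the neighbouring groups on C1 and C3 would find relief as the ring opened, and that this would lower the barrier relative to an unsubstituted sultine. From that it guessed a figure for the barrier. The forecaster assumed that the carbon-sulfur bond would start out longer and weaker than the carbon-oxygen bond, and that sulfur would take up the negative charge developing at its end. It therefore expected C9-S8 to stretch much further than C5-O6 at the transition state. It reasoned that breaking these bonds would still demand real stretching of both, and it concluded that the transition state would be central.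

Before any energy, the geometry has to be settled. What length does the carbon-sulfur bond have at each end of the climb? The calculation starts from C9-S8 at 1.89 Å at the reactant end of the path and arrives at C9-S8 at 2.28 Å at the transition state. The forecast of 2.48 Å for C9-S8 came out 0.20 Å too long.

And the carbon-oxygen bond? The optimised structures carry it from C5-O6 at 1.45 Å at the reactant end of the path to C5-O6 at 2.00 Å at the transition state. The forecast of 2.02 Å for C5-O6 came out 0.02 Å too long, which counts as a hit. The guess that C9-S8 would stretch much further than C5-O6 does not hold: measured from the reactant end of the path, C5-O6 lengthens more.

What, then, does the step cost? For the answer one needs the terms of the count: what follows is electronic energy at ωB97M-V/def2-TZVP on geometries from B3LYP-D3(BJ)/def2-SVP in the gas phase, with each barrier counted from the reactant at its lowest located minimum, wherever nothing else is named. This step's numbers are for its exo transition state, which lies above the endo one. The climb comes out as a 25.6 kcal/mol barrier at ωB97M-V/def2-TZVP//B3LYP-D3(BJ)/def2-SVP in the gas phase, in electronic energy, above the reactant at its lowest located minimum. The blind forecast of 22.0 kcal/mol for the barrier in electronic energy above the reactant at its lowest located minimum at ωB97M-V/def2-TZVP//B3LYP-D3(BJ)/def2-SVP in the gas phase came out 3.6 kcal/mol too low.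

What separates the two sides of the arrow? The computed figure is a 7.2 kcal/mol reaction energy at ωB97M-V/def2-TZVP//B3LYP-D3(BJ)/def2-SVP in the gas phase, in electronic energy, between the separate, relaxed molecules of the two sides.

What has happened to the bonding? Here charges are IAO charges and bond orders are Wiberg bond orders in the IAO basis, at B3LYP-D3(BJ)/def2-SVP. On that scale, the bond order of C9-S8 at the transition state, 0.42, and that of C5-O6, 0.37, are about the same. What of the carbon skeleton? The computed structure has a C9-C3 bond order of 1.38 at the transition state, a C1-C5 bond order of 1.42 and a C3-C1 bond order of 1.36. The sulfur end shows an O6-S8 bond order of 1.12.

Where on the path does this structure stand? C9-S8 has made 52% of its change in bond order, and C5-O6 has made 59% of its change in bond order. The two breaking bonds have made 55% of their change in bond order on average, and the calculation adds a synchronicity of 0.93 at the transition state. The blind forecast that the transition state would be central holds: the transition state is central.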